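How high is the barrier here? I turn to the drawing. `[c:4]1(noc[cH:8]1)[NH:5][C:7]([c:1]1cn2cc(-c3ccccn3)ccc2[n:6]1)=[O:2]` I see a five-membered ring fused to a six-membered ring, and the two share a nitrogen. A pyridine ring hangs from the six-membered ring. C1 sits in the five-membered ring, bonded to the ring nitrogen N6, and it carries the amide carbon C7. C7 holds O2 and N5. N5 holds H5 and C4. C4 belongs to an isoxazole ring, where it is bonded to C8 and to the ring nitrogen. What happens here is a turn about the carbon-nitrogen bond in an N-aryl amide. The drawing leaves me with questions. Which atom faces O2 at each end? How far does C7-N5 stretch on the way up? Does N5 stay in one plane? Does H5 keep N6 as a neighbour? Does the isoxazole ring stay still? The source of energies and structures is a neural network potential named OrbMol v2. I begin with the sides. At the outset C4 stands on the side of O2, and at the finish H5 does. At the top C4 and H5 straddle the carbonyl plane and lean toward O2. Now I follow the torsions. The torsion O2-C7-N5-H5 goes from about 180° at the outset to 67° at the top and to about 10° at the finish. The torsion O2-C7-N5-C4 reads -63° at the top, against about 0° at the outset and about -165° at the finish. I turn to the bonds around the amide carbon. C7-N5 goes from 1.36 Å at the outset to 1.44 Å at the top and to 1.37 Å at the finish. C7-O2 goes from 1.22 Å at the outset to 1.20 Å at the top and to 1.22 Å at the finish. C7-C1 is 1.48 Å at the outset, 1.47 Å at the top and 1.48 Å at the finish. Next I check the geometry of the amide nitrogen. The sum of the three bond angles at N5 reads about 340° at the top, against 360° at the outset and 360° at the finish. I look across at the ring nitrogen beside C1. At the outset the contact H5···N6 is 2.3 Å, at the top 3.5 Å, at the finish 3.9 Å. Then I look outward along the chain. The group joined through N5-C4 turns as well. The departure from flat about N5-C4 moves from about 5° through about 40° at the top to about 25°. Now I go to the energies. Gas-phase electronic energy is meant, measured from the first minimum, if nothing else is said. The climb costs a barrier of 21.8 kcal/mol in electronic energy. The path began from one starting conformer. Next I write down 21.0 kcal/mol as the free energy of activation at 298 K and one atmosphere (low modes treated after Grimme). Counted from the start, the final form is 9.1 kcal/mol higher in electronic energy. In free energy at 298 K, end minus start is 8.7 kcal/mol. OrbMol v2 approximates ωB97M-V with def2-TZVPD. My notes also carry a barrier of 12.7 kcal/mol in electronic energy for the way back. Only one of the two ways over the top was followed.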